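The forecaster could see the two structures, the bonds that change, the level, the medium and what was asked; it could see no number of the calculation. The reaction as drawn is `C[CH2:9][OH:8].Fc1cccc([N:4]=[CH2:6])c1>>C[CH:9]=[O:8].Fc1cccc([NH:4][CH3:6])c1`. As drawn, from left to right, this step is an uncatalysed transfer of two hydrogens from an alcohol to an imine. Partner A is `C[CH2:9][OH:8]`, which bears H9, H8, O8 and C9, and partner B is `[CH2:6]=[N:4]c1cccc(F)c1`, which bears N4 and C6.

Read off the drawing, partner A carries a methyl group, H9 and O8 on C9, and H8 sits on O8. Partner B has a double bond between N4 and C6, and N4 stands on a benzene ring with a fluorine in the meta position. H9 must pass from C9 to C6, and H8 must pass from O8 to N4. Two bonds form, H9-C6 and H8-N4, and two break, H9-C9 and O8-H8. C9-O8 rises to a double bond and C6-N4 drops to a single bond.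

The forecaster pictured both hydrogens moving through a cyclic arrangement of the two partners. It reasoned that H9 would arrive at C6 as a hydride-like hydrogen and that H8 would arrive at N4 as a proton. The forecaster assumed that the two neutral partners would have to organise this cycle unaided, since no catalyst or metal template would be present. The forecaster argued that a hydride going one way and a proton the other (a mistaken premise, since both pass from the alcohol to the imine) would imply charge separation, and that the ring-like geometry would compensate for it only in part. That shortfall was expected to weigh on the barrier. The forecaster reasoned that the methyl group on C9 should stabilise the developing carbonyl character and lower the barrier a little. The fluorine on the aryl ring was expected to make C6 more electrophilic, which should help the arrival of H9. It was also expected to make N4 a weaker base toward H8, and the forecaster judged that the two effects would roughly cancel.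

The transfer of H9 was expected to be the harder part and to stand roughly midway at the saddle point, so the forecaster inferred that H9-C6 would still be long. The forecaster reasoned that the transfer of H8 would run somewhat ahead because the lone pair of N4 would engage H8 readily. O8-H8 should then be stretched and still unbroken. The forecaster concluded that both transfers would be partly advanced and that the transition state would be central.

The optimised saddle point shows H9-C6 measuring 1.50 Å at the transition state, beside H9-C6 measuring 1.11 Å at the product end of the path. The blind forecast of 1.40 Å for H9-C6 at the transition state is 0.10 Å shorter than the calculated value and counts as a hit. On the oxygen side, the path goes from O8-H8 measuring 0.98 Å at the reactant end of the path to O8-H8 measuring 1.29 Å at the transition state. The forecast of 1.20 Å for O8-H8 is 0.09 Å shorter than the calculated value and counts as a hit. The two other bonds of the transfers stand at H8-N4 measuring 1.19 Å and H9-C9 measuring 1.28 Å.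

The electronic picture of the same structure comes next, and the charges are IAO charges and the bond orders are of Wiberg's kind, in the IAO basis, at B3LYP-D3(BJ)/def2-SVP. At the atoms of partner B, the bond order of H8-N4 at the transition state, 0.54, is larger than that of H9-C6, 0.35. At the atoms of partner A, the bond order of O8-H8 at the transition state, 0.35, is smaller than that of H9-C9, 0.58. How far has each bond come? H9-C6 has made 37% of its change in bond order at the transition state, and H8-N4 has made 58% of its change in bond order. H9-C9 has made 39% of its change in bond order, and O8-H8 has made 58% of its change in bond order. On average the four forming and breaking bonds stand at 48% of their change in bond order. The blind forecast that the transition state would be central holds: this is a central transition state.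

The energies remain. Unless something else is named, barriers are counted from the separated molecules and given in electronic energy, in the gas phase, at ωB97X-D/def2-TZVP//B3LYP-D3(BJ)/def2-SVP. The step as drawn comes with a -14.4 kcal/mol reaction energy in electronic energy between the separate, relaxed molecules of the two sides at ωB97X-D/def2-TZVP//B3LYP-D3(BJ)/def2-SVP in the gas phase. For a continuum medium, the barrier, counted from the separated molecules, rises by 1.1 kcal/mol on the way from the gas phase into a conductor-like polarizable continuum model of toluene, at B3LYP-D3(BJ)/def2-SVP, in electronic energy. With a second medium, the barrier, counted from the separated molecules, rises by 1.8 kcal/mol on the way from the gas phase into a conductor-like polarizable continuum model of acetonitrile, at B3LYP-D3(BJ)/def2-SVP, in electronic energy. Level after level on the same structures (the saddle point and the minima on both sides, from B3LYP-D3(BJ)/def2-SVP), the barrier in electronic energy above the separated molecules in the gas phase reads 15.7 kcal/mol at B3LYP-D3(BJ)/def2-SVP, 18.4 kcal/mol at B3LYP-D3(BJ)/6-31G(d), 24.1 kcal/mol at M06-2X/6-31G(d), 13.8 kcal/mol at PBE0-D3(BJ)/def2-SVP and 25.1 kcal/mol at ωB97X-D/def2-TZVP. The blind forecast of 32.0 kcal/mol for the barrier in electronic energy above the separated molecules at ωB97X-D/def2-TZVP//B3LYP-D3(BJ)/def2-SVP in the gas phase lies 6.9 kcal/mol over the calculated value.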